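As drawn in `FC(F)(F)[C:1]([CH:3]=[C:9]=[O:8])=[O:2].C[C:10](c1ccc(Cl)cc1)=[O:6]>>C[C@@:10]1(c2ccc(Cl)cc2)[O:2][C:1](C(F)(F)F)=[CH:3][C:9](=[O:8])[O:6]1`, a trifluoromethyl group sits on the carbonyl carbon C1, and C1 is bonded to C3, a carbon with one hydrogen that links it to the ketene carbon C9; on the other partner, the carbonyl carbon C10 bears a methyl group and a para-chlorophenyl ring. The step drawn here, read from left to right, is a [4+2] cycloaddition of an alpha-oxoketene with a carbonyl compound to a 1,3-dioxin-4-one. The first reactant, `[O:8]=[C:9]=[CH:3][C:1](=[O:2])C(F)(F)F`, is an open chain that runs from the carbonyl oxygen O2 through C1 and C3 to C9, and C9 carries double bonds to both C3 and O8. The second reactant, `C[C:10](=[O:6])c1ccc(Cl)cc1`, is para-chloroacetophenone, with its one carbonyl group between C10 and O6. The product, `C[C@:10]1(c2ccc(Cl)cc2)[O:6][C:9](=[O:8])[CH:3]=[C:1](C(F)(F)F)[O:2]1`, is a single molecule that contains every atom of both reactants, and its six-membered ring runs O2, C1, C3, C9, O6, C10. Two bonds form and none is drawn as breaking. The new bond O2-C10 joins the oxygen of the first reactant to the carbonyl carbon of the second, and the new bond C9-O6 joins the ketene carbon to the carbonyl oxygen. O2-C1, C3-C9 and C10-O6 each drop to a single bond, while C1-C3 rises to a double bond. In the product, C10 is a stereocentre that bears O2, O6, the methyl group and the aryl ring. C1 is an alkene carbon that bears O2 and the trifluoromethyl group. C9 is a carbonyl carbon, with O8 outside the ring. The comparison is of electronic energies in the gas phase; the geometries come from B3LYP-D3(BJ)/def2-SVP and stay the same at both levels; each reaction energy is taken between the separate, relaxed molecules of the two sides. This step's reaction energy is -28.8 kcal/mol at M06-2X/def2-TZVP and -28.0 kcal/mol at ωB97M-V/def2-TZVP, a shift of +0.8 kcal/mol. Within the class, over 473 counted steps, the same change of level shifts the reaction energy by +1.9 kcal/mol in the median, by +1.2 kcal/mol to +2.5 kcal/mol in eight of ten; this step, one of those counted, lies under that span. As to a further step of the class, add 1.9 kcal/mol to the value at M06-2X/def2-TZVP, and the result estimates that step's reaction energy at ωB97M-V/def2-TZVP, with a margin of 0.7 kcal/mol, that span's farthest reach from its median; the margin tells how well the one level can stand in for the other in this class, not how accurate either is. On this step: -28.8 kcal/mol plus 1.9 kcal/mol gives -26.9 kcal/mol, against -28.0 kcal/mol at ωB97M-V/def2-TZVP, a gap of 1.1 kcal/mol, outside the margin.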